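`C[Si](C)(C)O[C:6]1=[CH:7][C@H:1](C)[O:9]1`

The bonds on our whiteboard are O9-C1, O9-C6, C7-C1 and C6-C7, and the step that involves them is `C[Si](C)(C)O[C:6]1=[CH:7][C@H:1](C)[O:9]1>>C[Si](C)(C)O[C:6](/[CH:7]=[CH:1]/C)=[O:9]`. Let us read the left side slowly. The reactant is drawn with a four-membered ring. Its members are C6, C7, C1 and O9, and O9 closes the circle by its bonds to C1 and C6. C6 and C7 share the double bond of that ring. C6 also carries the trimethylsilyloxy group, C7 carries one hydrogen, and C1 carries a methyl group and one hydrogen, which makes C1 a stereocentre as drawn.

Now the right side, where we have an open chain. O9-C1 breaks. O9-C6 rises to a double bond. C7-C1 rises to a double bond, and C6-C7 drops to a single bond. The trimethylsilyloxy group stays on C6, the methyl group stays on C1, and these two ends of the chain stand trans across the new double bond between C7 and C1. Counting as drawn, one bond breaks, and the other three stay in place and change their order.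

As drawn, from left to right, this step is a four-electron ring opening of a 2H-oxete.

Two things stay open on the board: how high the step climbs, and where its transition state lies. Before we take up the calculation, two conventions go in the corner of the board. Throughout, energies are given in electronic energy at B3LYP-D3(BJ)/def2-SVP in the gas phase, unless something else is named, and a barrier is counted from the minimum at the reactant end of the path. Likewise, charges are IAO charges and bond orders are Wiberg bond orders in the IAO basis.

In how many stages do these four bonds change? Along the path the bonds change in one stage.

Let us put a finger on O9-C1, the one bond that breaks, and walk along the path from the reactant end. 49% into the stretch of the path in which the bonds change, the electronic energy at B3LYP-D3(BJ)/def2-SVP in the gas phase stands at 18.4 kcal/mol above the minimum at the reactant end of the path; O9-C1 is 1.94 Å long (bond order 0.52).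

Where does the transition state lie? The transition state comes at 52% of the stretch of the path in which the bonds change, and judged by how far the bond changes have come, the transition state is central.

How high does the path go? The calculation puts the climb at a barrier of 18.4 kcal/mol in electronic energy above the minimum at the reactant end of the path at B3LYP-D3(BJ)/def2-SVP in the gas phase. Beside it stands a barrier of 20.7 kcal/mol in electronic energy above the minimum at the reactant end of the path at ωB97M-V/def2-TZVP//B3LYP-D3(BJ)/def2-SVP in the gas phase.

And where along the path is O9-C1 at its midpoint? O9-C1 is half changed at 54% of the stretch of the path in which the bonds change.

Our finger stays on that bond as we walk on. Then, 73% into the stretch of the path in which the bonds change, the electronic energy at B3LYP-D3(BJ)/def2-SVP in the gas phase stands at 14.4 kcal/mol above the minimum at the reactant end of the path; O9-C1 is 2.10 Å long (bond order 0.24).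

The point at 73% of that stretch is not the path's end: its energy stands 54.7 kcal/mol above the minimum at the product end of the path. Over the whole step we have a reaction energy in electronic energy between the minima at the two ends of the path at B3LYP-D3(BJ)/def2-SVP in the gas phase that comes to -40.3 kcal/mol.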